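`Cl[C:6]1=[CH:5][CH:7]=[CH:4]C1.CCC[CH:9]=[O:3]>>CCC[C@H:9]1[C@@H:4]2C[C@@:6](Cl)([CH:5]=[CH:7]2)[O:3]1`

`CC[C:6]1=[CH:5][CH:7]=[CH:4]C1.CCC[CH:9]=[O:3]>>CCC[C@H:9]1[C@@H:4]2C[C@@:6](CC)([CH:5]=[CH:7]2)[O:3]1`

One class holds both reactions shown: taken from left to right as drawn, either one is a hetero-Diels-Alder reaction of a diene with a heterodienophile.

The chloro member and the ethyl member are separated by one group, the one on C6: a chlorine atom in the chloro member, an ethyl group in the ethyl member. On the left-hand side of each reaction stand two molecules. One is a five-membered carbon ring with double bonds at C5-C6 and C4-C7, closed by a methylene carbon between C4 and C6. The other is an aldehyde whose carbon C9 bears a propyl group and is double-bonded to O3. The right-hand side is a single bicyclic molecule: a six-membered ring of C4, C9, O3, C6, C5 and C7, spanned by that methylene carbon. In both members, C4-C9 forms and C6-O3 forms. C9-O3, C5-C6 and C4-C7 each drop to a single bond, and C7-C5 rises to a double bond. No pair of atoms bonded on the left-hand side is left unbonded on the right. The changed group stands on C6 on both sides, directly on an atom whose bonds change. On the left-hand side, C6 is a double-bonded ring carbon; on the right-hand side, it is a bridgehead bonded to O3, C5, the methylene carbon and the group.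

Reaction energies are ranked with their signs, the more negative being the lower, and not ranked at 1.0 kcal/mol or less apart; one definition serves both members: right-hand side less left-hand side, taken between the separate, relaxed molecules of the two sides; only the level changes; the reaction energies stay electronic and in the gas phase; structures are not part of the comparison: reactants and products are those optimised at B3LYP-D3(BJ)/def2-SVP for both levels.

The chloro member has a reaction energy of -8.7 kcal/mol at B3LYP-D3(BJ)/def2-SVP, the ethyl member one of -10.4 kcal/mol, so that the ethyl member lies 1.7 kcal/mol lower.

At B3LYP-D3(BJ)/def2-TZVP, -2.9 kcal/mol is computed as the reaction energy of the chloro member, -3.9 kcal/mol as that of the ethyl member, 1.0 kcal/mol from each other: no lower member is named.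

Subtracting the chloro member's reaction energy from the ethyl member's gives the energy of a formal exchange: the ethyl member's reaction forwards, the chloro member's backwards.

From B3LYP-D3(BJ)/def2-SVP to B3LYP-D3(BJ)/def2-TZVP, +5.8 kcal/mol is the shift of the chloro member's reaction energy and +6.5 kcal/mol that of the ethyl member's; the difference between the two changes by 0.7 kcal/mol, from -1.7 kcal/mol to -1.0 kcal/mol.

From 1,358 reactions of this class 1,499 pairs were formed and counted: signs aside, the median is 7.2 kcal/mol for a reaction energy's shift and 0.5 kcal/mol for a difference's change, and 1.1 kcal/mol bounds the change in eight pairs out of ten; ranking is possible at B3LYP-D3(BJ)/def2-SVP for 1,075 pairs: at B3LYP-D3(BJ)/def2-TZVP the ranking comes out the same in 990, opposite in 3, too close to call in 82; this pair was itself counted for the class.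

In the case of one more pair from this class, the difference at B3LYP-D3(BJ)/def2-SVP is kept as the estimate at B3LYP-D3(BJ)/def2-TZVP, with 1.1 kcal/mol either way covering eight cases out of ten; the ranking is kept in 990 of 1,075 ranked pairs; a difference changes by 0.5 kcal/mol in the median, a reaction energy on its own shifts by 7.2 kcal/mol: at least twice as much; the accuracy of either level is not what these counts test.

For this pair the rule is off by 0.7 kcal/mol, a miss within the 1.1 kcal/mol that covers eight pairs in ten; and a ranking is possible at B3LYP-D3(BJ)/def2-SVP (the ethyl member lower) but not at B3LYP-D3(BJ)/def2-TZVP.

How often such an estimate holds was counted on some computed cases of the class; for further cases it may hold less often.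

The reaction energies are better taken from ωB97M-V/def2-TZVP, which on the same geometries gives -12.3 kcal/mol for the chloro member and -13.2 kcal/mol for the ethyl member.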